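In `COC(OC)/[CH:5]=[CH:7]/[CH2:9][SiH3:6]>>COC(OC)[C@H:5]([CH:7]=[CH2:9])[SiH3:6]`, the bond Si6-C5 has to form and the bond Si6-C9 has to break. The silyl group leaves C9 and arrives at C5, the carbon that carries the dimethoxymethyl group. In the same step C9-C7 rises to a double bond and C7-C5 drops to a single bond. As drawn, from left to right, this step is a 1,3-silyl shift of an allylsilane.

How high does the saddle point between these two structures lie? Barriers are counted from the reactant at its lowest located minimum; unless something else is named they are given in electronic energy, in the gas phase, at ωB97M-V/def2-TZVP//B3LYP-D3(BJ)/def2-SVP. The calculation finds a barrier of 46.5 kcal/mol in electronic energy above the reactant at its lowest located minimum at ωB97M-V/def2-TZVP//B3LYP-D3(BJ)/def2-SVP in the gas phase.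

Does that figure stay the same when the kind of energy changes? With zero-point energy counted in, the saddle point carries a barrier of 45.6 kcal/mol in electronic energy with zero-point energy above the reactant at its lowest located minimum at ωB97M-V/def2-TZVP//B3LYP-D3(BJ)/def2-SVP in the gas phase. For enthalpy, the computed path shows a barrier of 45.0 kcal/mol in enthalpy above the reactant at its lowest located minimum at ωB97M-V/def2-TZVP//B3LYP-D3(BJ)/def2-SVP in the gas phase. As a shift between kinds, going from electronic energy to enthalpy at B3LYP-D3(BJ)/def2-SVP in the gas phase lowers the barrier, counted from the reactant at its lowest located minimum, by 1.5 kcal/mol. Free energy comes next, at first with every vibration treated as harmonic. In that treatment the step has a barrier of 47.0 kcal/mol in free energy (harmonic, 1 atm) above the reactant at its lowest located minimum at ωB97M-V/def2-TZVP//B3LYP-D3(BJ)/def2-SVP in the gas phase.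

What happens when the soft vibrations are handled differently? The treatment of low modes after Grimme gives each vibration an entropy between that of a harmonic oscillator and that of a free rotor, closer to the rotor the softer the vibration, while zero-point energy and enthalpy stay harmonic. On that footing the calculation arrives at a barrier of 46.6 kcal/mol in free energy (low modes after Grimme, 1 atm) above the reactant at its lowest located minimum at ωB97M-V/def2-TZVP//B3LYP-D3(BJ)/def2-SVP in the gas phase.

And the standard state? Both free energies so far refer to a gas at fixed pressure, and the alternative refers to a fixed concentration. With harmonic vibrations and that standard state, the step stands at a barrier of 47.0 kcal/mol in free energy (harmonic, 1 M) above the reactant at its lowest located minimum at ωB97M-V/def2-TZVP//B3LYP-D3(BJ)/def2-SVP in the gas phase. With the low modes after Grimme, the same standard state gives a barrier of 46.6 kcal/mol in free energy (low modes after Grimme, 1 M) above the reactant at its lowest located minimum at ωB97M-V/def2-TZVP//B3LYP-D3(BJ)/def2-SVP in the gas phase.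

From where is the barrier counted? A single molecule takes part in this step, so the count has no separated partners to start from. The minimum at the reactant end of the path is a starting point of its own. The step has a barrier of 46.5 kcal/mol in electronic energy above the minimum at the reactant end of the path at ωB97M-V/def2-TZVP//B3LYP-D3(BJ)/def2-SVP in the gas phase.

Where does the step lead? The two structures at the ends differ in the place of the silyl group and of the double bond. The path has a reaction energy in electronic energy between the minima at the two ends of the path at B3LYP-D3(BJ)/def2-SVP in the gas phase that comes to 2.4 kcal/mol. The step has a reaction energy in electronic energy between the minima at the two ends of the path at ωB97M-V/def2-TZVP//B3LYP-D3(BJ)/def2-SVP in the gas phase that comes to 2.6 kcal/mol.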